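What the forecaster had in hand for this case was the drawn step `C[C:6](=[O:8])[CH2:9][B:2](c1ccoc1)c1ccoc1>>C[C:6]([O:8][B:2](c1ccoc1)c1ccoc1)=[CH2:9]`, together with the bonds that change, the level and the medium. What it lacked was any number from the calculation. The step drawn here, read from left to right, is a 1,3-shift of boron from carbon to oxygen in an alpha-boryl ketone.

In the reactant the carbon C9 joins B2 to the carbonyl carbon C6, which also bears a methyl group and the oxygen O8. The boron atom B2 carries two furan rings. As drawn, B2-O8 forms and B2-C9 breaks, while C6-O8 drops to a single bond and C9-C6 rises to a double bond.

The forecaster pictured B2, C9, C6 and O8 in a cyclic arrangement with boron partly bonded to carbon and oxygen at once. It reasoned that the empty p orbital on boron would take up density from an oxygen lone pair, while the electrons of the boron-carbon bond would drift into the forming pi system. The forecaster argued that the boron-oxygen bond should be far stronger than the boron-carbon bond, so the step should be clearly downhill. The forecaster inferred that the transition state should therefore be early, with the boron-carbon bond only modestly stretched and the boron-oxygen bond still long. The forecaster judged that the two furan rings should temper the acidity of boron and slightly raise the cost of engaging the oxygen. It expected the cyclic arrangement to carry a cost of its own, and it reasoned that the concerted and polarized nature of the shift should keep that cost in check. The forecaster concluded that these effects should fix one figure for the barrier and one for each changing distance.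

Start with the bond that breaks. The optimised structures have B2-C9 measuring 1.60 Å at the reactant end of the path and B2-C9 measuring 1.87 Å at the transition state. The forecast of 1.88 Å for B2-C9 came out 0.01 Å too long, which counts as a hit.

The new bond to oxygen shows B2-O8 measuring 1.37 Å at the product end of the path and B2-O8 measuring 1.57 Å at the transition state. The forecast of 2.02 Å for B2-O8 came out 0.45 Å too long.

The energies come now. For these, the level is ωB97M-V/def2-TZVP//B3LYP-D3(BJ)/def2-SVP in the gas phase and the energies are given in electronic energy, unless something else is named; a barrier is counted from the reactant at its lowest located minimum. For the step as a whole, the calculation gives a -12.7 kcal/mol reaction energy in electronic energy between the separate, relaxed molecules of the two sides at ωB97M-V/def2-TZVP//B3LYP-D3(BJ)/def2-SVP in the gas phase. The path has a single stage. That path has a barrier in electronic energy above the reactant at its lowest located minimum at ωB97M-V/def2-TZVP//B3LYP-D3(BJ)/def2-SVP in the gas phase that comes to 14.0 kcal/mol. The blind forecast of 13.0 kcal/mol for the barrier in electronic energy above the reactant at its lowest located minimum at ωB97M-V/def2-TZVP//B3LYP-D3(BJ)/def2-SVP in the gas phase came out 1.0 kcal/mol too low, which counts as a hit.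

What remains is the electronic structure of the saddle point. By bond order is meant the Wiberg bond order in the IAO basis, by charge the IAO charge, at B3LYP-D3(BJ)/def2-SVP. The two bonds to boron appear as B2-O8 with a bond order of 0.71 at the transition state and B2-C9 with a bond order of 0.57. On the carbonyl side of the molecule, the same structure has C6-O8 with a bond order of 1.35 and C9-C6 with a bond order of 1.31.

For the atoms, the calculation assigns -0.42 e on O8 at the reactant end of the path and -0.35 e on O8 at the transition state. The same comparison at boron gives 0.23 e on B2 at the reactant end of the path and 0.26 e on B2 at the transition state. For the departing carbon, -0.42 e on C9 at the reactant end of the path and -0.43 e on C9 at the transition state complete the comparison.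

The account closes with the progress of the two bonds at the saddle point. B2-O8 stands at 60% of its change in bond order, and B2-C9 stands at 41% of its change in bond order. The two forming and breaking bonds have made 50% of their change in bond order on average. At the transition state, B2-C9 is less advanced than B2-O8. On the look of the saddle point, the blind forecast that the transition state would be early does not hold: the transition state is central.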